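Notes on one hydrogen move, starting from the drawing: `CC(C)[N+:2](=[CH2:3])[CH-:4]/[C:8](C)=[C:10](/C)[CH3:7]>>CC(C)[N:2]([CH3:3])/[CH:4]=[C:8](/C)[C:10](C)=[CH2:7]`.

On the left, N2 carries the formal plus charge and an isopropyl group, and it is double-bonded to C3, a methylene carbon. Its third neighbour is C4, which bears the formal minus charge and one hydrogen. C4 is joined to C8, and C8 carries a methyl group and a double bond to C10. C10 has a methyl group of its own and also C7, which is a methyl group too and holds H7. Reading across to the right side, H7-C7 breaks and H7-C3 forms. C7-C10 rises to a double bond, and so does C8-C4. C10-C8 drops to a single bond, and so does N2-C3. The product as drawn has no formal charges.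

The step drawn here, read from left to right, is a [1,6] shift of hydrogen from a methyl group, cis to the dipole on the far carbon of the vinyl group, to the methylene end of a vinyl azomethine ylide, giving an N-methyl-1-aminodiene.

How high is the barrier for this move? How does that number shift from one kind of energy to the next, and from one level to another on the same geometries? And where does the step end in energy?

Convention for these notes: unless something else is named, an energy here is an electronic energy at ωB97M-V/def2-TZVP on geometries from B3LYP-D3(BJ)/def2-SVP in the gas phase and a barrier is counted from the reactant at its lowest located minimum. The step needs a barrier of 6.8 kcal/mol in electronic energy above the reactant at its lowest located minimum at ωB97M-V/def2-TZVP//B3LYP-D3(BJ)/def2-SVP in the gas phase. Bringing in zero-point energy, the calculation has a barrier of 5.1 kcal/mol in electronic energy with zero-point energy above the reactant at its lowest located minimum at ωB97M-V/def2-TZVP//B3LYP-D3(BJ)/def2-SVP in the gas phase.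

The enthalpy of activation is the enthalpy of the saddle point minus that of the reactant, which puts zero-point energy and the thermal terms into the electronic difference. For this step the calculation arrives at a barrier of 4.3 kcal/mol in enthalpy above the reactant at its lowest located minimum at ωB97M-V/def2-TZVP//B3LYP-D3(BJ)/def2-SVP in the gas phase.

Free energy comes after that, and the hydrogen move carries a barrier of 6.2 kcal/mol in free energy (harmonic, 1 atm) above the reactant at its lowest located minimum at ωB97M-V/def2-TZVP//B3LYP-D3(BJ)/def2-SVP in the gas phase. Treating the low modes differently gives a barrier of 6.0 kcal/mol in free energy (low modes after Grimme, 1 atm) above the reactant at its lowest located minimum at ωB97M-V/def2-TZVP//B3LYP-D3(BJ)/def2-SVP in the gas phase. Now the standard state: the harmonic treatment comes to a barrier of 6.2 kcal/mol in free energy (harmonic, 1 M) above the reactant at its lowest located minimum at ωB97M-V/def2-TZVP//B3LYP-D3(BJ)/def2-SVP in the gas phase. The Grimme treatment comes to a barrier of 6.0 kcal/mol in free energy (low modes after Grimme, 1 M) above the reactant at its lowest located minimum at ωB97M-V/def2-TZVP//B3LYP-D3(BJ)/def2-SVP in the gas phase.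

Now the geometries stay and the method changes. Level after level on the same structures (the saddle point and the minima on both sides, from B3LYP-D3(BJ)/def2-SVP), the barrier in electronic energy above the reactant at its lowest located minimum in the gas phase reads 3.4 kcal/mol at B3LYP-D3(BJ)/def2-SVP, 5.5 kcal/mol at B3LYP-D3(BJ)/def2-TZVP, 2.1 kcal/mol at PBE0-D3(BJ)/def2-SVP, 5.8 kcal/mol at ωB97X-D/def2-TZVP and 6.8 kcal/mol at ωB97M-V/def2-TZVP. Taken one at a time, going from B3LYP-D3(BJ)/def2-SVP to B3LYP-D3(BJ)/def2-TZVP//B3LYP-D3(BJ)/def2-SVP, in electronic energy in the gas phase, raises the barrier, counted from the reactant at its lowest located minimum, by 2.1 kcal/mol. Next, going from B3LYP-D3(BJ)/def2-SVP to PBE0-D3(BJ)/def2-SVP//B3LYP-D3(BJ)/def2-SVP, in electronic energy in the gas phase, lowers the barrier, counted from the reactant at its lowest located minimum, by 1.3 kcal/mol. And then, going from B3LYP-D3(BJ)/def2-SVP to ωB97X-D/def2-TZVP//B3LYP-D3(BJ)/def2-SVP, in electronic energy in the gas phase, raises the barrier, counted from the reactant at its lowest located minimum, by 2.4 kcal/mol.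

Last, where the step leads. The step has a reaction energy of -21.6 kcal/mol in electronic energy between the minima at the two ends of the path at B3LYP-D3(BJ)/def2-SVP in the gas phase. The step also has a reaction energy of -25.4 kcal/mol in electronic energy between the minima at the two ends of the path at ωB97M-V/def2-TZVP//B3LYP-D3(BJ)/def2-SVP in the gas phase.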